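`[H]/N=[C:5](\[C-:3]=[NH2+:1])[C:7](N)=O`

Let us put the bonds on the board. C7-C3 forms, and C7-C5 breaks. That is the whole of what the drawing demands in the way of making and breaking, so the carbon of the amide group, C7, moves from one carbon to its neighbour.

Here is the starting structure with its labels: `[H]/N=[C:5](\[C-:3]=[NH2+:1])[C:7](N)=O`. C5 carries the imine nitrogen, the amide carbon C7 and the carbon C3. C3 bears a formal negative charge and is drawn with a double bond to N1, which bears the formal positive charge. Now the product: `N=[C:5]=[C:3]([C:7](N)=O)[NH2:1]`. C7 is bonded to C3 there, N1 is a plain amino group on C3, and C5 is left with two drawn double bonds, one to nitrogen and one to C3. C3 and C5 stay bonded throughout, so C7, C3 and C5 are the three atoms of the ring that the reacting atoms make at the transition state.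

What do we want to know as we walk along the path? Where does the transition state lie in the stretch in which the bonds change? How long are the two bonds to C7 there, and what bond orders do they have? How high is the climb?

Two conventions go on the board, once. On the bonds, bond orders are Wiberg bond orders in the IAO basis. On the energies, the level is B3LYP-D3(BJ)/def2-SVP in the gas phase and the energies are given in electronic energy, unless something else is named; a barrier is counted from the minimum at the reactant end of the path.

We start on the reactant side and keep our eyes on C7 and its two carbon partners. The calculation gives us a point there: 24% into the stretch of the path in which the bonds change, the electronic energy at B3LYP-D3(BJ)/def2-SVP in the gas phase stands at 21.5 kcal/mol above the minimum at the reactant end of the path; C7-C3 is 2.18 Å long (bond order 0.11), C7-C5 is 1.75 Å long (0.67).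

Next we look at the same two distances at the top of the profile. Where is that top? In the calculation, the transition state comes at 49% of the stretch of the path in which the bonds change. Right beside it the calculation has a point for us: 50% into the stretch of the path in which the bonds change, the electronic energy at B3LYP-D3(BJ)/def2-SVP in the gas phase stands at 31.5 kcal/mol above the minimum at the reactant end of the path; C7-C3 is 1.99 Å long (bond order 0.36), C7-C5 is 1.99 Å long (0.35).

How is that position to be called? By the calculation, judged by how far the bond changes have come, the transition state is central.

Do the changes come in separate phases, or is there just one? The calculation says that along the path the bonds change in one stage.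

And which of the two bonds to C7 has come further at the top? Here the calculation finds that at the transition state, C7-C3 is less advanced than C7-C5.

That leaves the height of the climb for this shift of the amide group. For the path itself the calculation gives a barrier of 31.5 kcal/mol in electronic energy above the minimum at the reactant end of the path at B3LYP-D3(BJ)/def2-SVP in the gas phase. On the same geometries, the second level gives a barrier of 33.6 kcal/mol in electronic energy above the minimum at the reactant end of the path at ωB97M-V/def2-TZVP//B3LYP-D3(BJ)/def2-SVP in the gas phase.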